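`O=C1CC[N+:9](=[CH2:1])[N-:2]1.C=CC[CH:5]=[CH2:8]>>C=CC[C@@H:5]1[CH2:1][N:9]2CCC(=O)[N:2]2[CH2:8]1`

`O=C1CC[N+:9](=[CH2:1])[N-:2]1.C1CC1[CH:5]=[CH2:8]>>O=C1CC[N:9]2[CH2:1][C@@H:5](C3CC3)[CH2:8][N:2]12`

The pair shown is made of two reactions of a single class: from left to right as drawn, a 1,3-dipolar cycloaddition of an azomethine imine to an alkene each time.

The single change between the two structures is one group: an allyl group in the allyl member, a cyclopropyl group in the cyclopropyl member. The left-hand side of each reaction holds two molecules. One is the azomethine imine, a five-membered ring with N9 and N2 side by side and a carbonyl group on N2. N9 bears the positive formal charge and is double-bonded to the methylene carbon C1; N2 bears the negative formal charge. The other molecule is an alkene with a double bond between C5 and the methylene end C8. The right-hand side of each reaction holds one molecule, with two five-membered rings sharing the bond between the two nitrogen atoms. The new ring runs through C1, C5, C8, N2 and N9. The bonds C1-C5 and N2-C8 form. C1-N9 drops to a single bond, and C5-C8 drops to a single bond. The formal charges on N9 and N2 are gone. The changed group sits directly on C5 on both sides: on an alkene carbon on the left, and on the ring carbon bonded to C1 and C8 on the right.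

Reaction energies are ranked with their signs, the more negative being the lower, and not ranked at 1.0 kcal/mol or less apart; right-hand side less left-hand side, taken between the separate, relaxed molecules of the two sides: that is either member's reaction energy; the level B3LYP-D3(BJ)/def2-SVP and the gas phase are common to the four reaction energies; structures are not part of the comparison: reactants and products are those of B3LYP-D3(BJ)/def2-SVP, and so are the harmonic frequencies; the conditions behind a free energy are an ideal gas at 1 atm for each molecule, and 298.15 K; two molecules end as one in both reactions: translation and rotation are given up for vibration, a loss of entropy that the free energy counts and the electronic energy does not.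

In electronic energy the reaction energy of the allyl member is -43.6 kcal/mol and that of the cyclopropyl member -41.9 kcal/mol, so that the allyl member lies 1.7 kcal/mol lower.

Taken in free energy, the reaction energy is -25.1 kcal/mol in the allyl member's case and -22.5 kcal/mol in the cyclopropyl member's: the allyl member is lower in reaction energy by 2.6 kcal/mol.

Run the cyclopropyl member's reaction forwards and the allyl member's backwards, on paper: the energy of that exchange is the cyclopropyl member's reaction energy less the allyl member's.

The shifts from electronic energy to free energy are +18.5 kcal/mol (the allyl member) and +19.4 kcal/mol (the cyclopropyl member); that takes the difference from +1.7 kcal/mol to +2.6 kcal/mol: a change of 0.9 kcal/mol.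

Within the class (113 counted pairs from 146 reactions), the median shift of a reaction energy is 18.5 kcal/mol in size, the median change of a difference 0.6 kcal/mol; eight in ten differences change by 1.0 kcal/mol or less; a lower member can be named in electronic energy in 82 pairs: in free energy the same member is lower in 72, the other in none, and the call is too close in 10; this pair is part of that count.

Given a further pair from this class, carry the difference in electronic energy over unchanged; eight times out of ten the difference in free energy lies within 1.0 kcal/mol of that; the ranking is kept in 72 of 82 ranked pairs; for a single reaction energy the median shift is 18.5 kcal/mol, two times the difference's 0.6 kcal/mol or more; whether the harmonic treatment is right in itself, these counts do not say.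

In this pair the difference changes by 0.9 kcal/mol, within the rule's 1.0 kcal/mol; the ranking is the same both times: the allyl member lies lower in electronic energy and in free energy.

How often such an estimate holds was counted on some computed cases of the class; for further cases it may hold less often.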